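A: Take `CO[C:6](=[O:1])[N-:5][N+:4]#[C:3]c1ccc([N+](=O)[O-])cc1>>CO[c:6]1[o:1][c:3](-c2ccc([N+](=O)[O-])cc2)[n:4][n:5]1`. The bond to make is C3-O1, and nothing has to break outright.

B: What joins those two atoms in the reactant?

A: A chain runs C3, N4, N5, C6, O1, so joining its two ends closes a ring. The product ring has five atoms.

B: And the bonds along that chain?

A: C6-O1 drops to a single bond, and N5-C6 rises to a double bond. C3-N4 is a triple bond on the left and a ring bond on the right. As drawn, N4 carries a positive formal charge and N5 a negative one, and the product has neither.

B: What hangs on the two carbons?

A: C3 carries the ring with the nitro group, and C6 carries the methoxy group.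

B: Name the step.

A: As drawn, from left to right, this step is a ring closure of an N-acyl nitrile imine to a 1,3,4-oxadiazole. The ring closes through the carbonyl oxygen of the alkoxycarbonyl group on nitrogen, not through that group's alkoxy oxygen.

B: Then three things are open. How high is the barrier, from which starting point is it counted, and how far does it move with level and medium?

A: Fix the terms for that: unless something else is named, an energy here is an electronic energy at ωB97M-V/def2-TZVP on geometries from B3LYP-D3(BJ)/def2-SVP in the gas phase, and a barrier is counted from the reactant at its lowest located minimum.

B: So how high is the saddle point?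

A: The calculation arrives at a 9.1 kcal/mol barrier above the reactant at its lowest located minimum, in electronic energy at ωB97M-V/def2-TZVP//B3LYP-D3(BJ)/def2-SVP in the gas phase.

B: Here one molecule reacts with itself, so no separated partners come in. Is there a second starting point?

A: There is, and the end of the path gives a 9.1 kcal/mol barrier above the minimum at the reactant end of the path, in electronic energy at ωB97M-V/def2-TZVP//B3LYP-D3(BJ)/def2-SVP in the gas phase.

B: Keep the geometries and change the level. What comes out?

A: The barrier in electronic energy above the reactant at its lowest located minimum in the gas phase, always with the saddle point and the minima on both sides as optimised at B3LYP-D3(BJ)/def2-SVP, comes to 11.2 kcal/mol at B3LYP-D3(BJ)/def2-SVP, 10.3 kcal/mol at B3LYP/6-31G(d), 11.4 kcal/mol at M06-2X/6-31G(d), 13.1 kcal/mol at M06-2X/def2-TZVP and 9.1 kcal/mol at ωB97M-V/def2-TZVP.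

B: Against the geometry's own level, what does each shift come to?

A: Set against B3LYP-D3(BJ)/def2-SVP, B3LYP/6-31G(d)//B3LYP-D3(BJ)/def2-SVP moves the barrier, counted from the reactant at its lowest located minimum, by 0.9 kcal/mol, which counts as about the same, both in electronic energy in the gas phase. Next, set against B3LYP-D3(BJ)/def2-SVP, M06-2X/6-31G(d)//B3LYP-D3(BJ)/def2-SVP moves the barrier, counted from the reactant at its lowest located minimum, by 0.2 kcal/mol, which counts as about the same, both in electronic energy in the gas phase.

B: And the remaining one?

A: Set against B3LYP-D3(BJ)/def2-SVP, M06-2X/def2-TZVP//B3LYP-D3(BJ)/def2-SVP raises the barrier, counted from the reactant at its lowest located minimum, by 1.9 kcal/mol, both in electronic energy in the gas phase.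

B: What about the surrounding medium?

A: The barrier, counted from the reactant at its lowest located minimum, rises by 1.3 kcal/mol on the way from the gas phase into a conductor-like polarizable continuum model of acetonitrile, at B3LYP-D3(BJ)/def2-SVP, in electronic energy. With the second model for that solvent, the barrier, counted from the reactant at its lowest located minimum, rises by 1.5 kcal/mol on the way from the gas phase into the SMD (solvation model based on density) continuum model of acetonitrile, at B3LYP-D3(BJ)/def2-SVP, in electronic energy.

B: And the other solvent?

A: The barrier, counted from the reactant at its lowest located minimum, moves by 0.7 kcal/mol, which counts as about the same, on the way from the gas phase into a conductor-like polarizable continuum model of toluene, at B3LYP-D3(BJ)/def2-SVP, in electronic energy. With its second model, the barrier, counted from the reactant at its lowest located minimum, rises by 1.4 kcal/mol on the way from the gas phase into the SMD (solvation model based on density) continuum model of toluene, at B3LYP-D3(BJ)/def2-SVP, in electronic energy.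

B: Where does the step lead?

A: The step has a reaction energy of -28.2 kcal/mol between the minima at the two ends of the path, in electronic energy at ωB97M-V/def2-TZVP//B3LYP-D3(BJ)/def2-SVP in the gas phase.

B: The step also shows a reaction energy of -19.2 kcal/mol between the minima at the two ends of the path, in electronic energy at B3LYP-D3(BJ)/def2-SVP in the gas phase.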